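`COC(=O)[CH:9]=[N+:7]=[N-:6].C[CH:3]=[S:2]`

A methyl ester group sits on C9, the carbon end of the diazo unit, and a methyl group sits on C3, the carbon of the thiocarbonyl group, in the reaction as drawn: `COC(=O)[CH:9]=[N+:7]=[N-:6].C[CH:3]=[S:2]>>COC(=O)[C@H:9]1[N:7]=[N:6][C@H:3](C)[S:2]1`. As drawn, from left to right, this step is a 1,3-dipolar cycloaddition of a diazo compound to a thiocarbonyl group. The left side holds two separate molecules: the diazo compound `COC(=O)[CH:9]=[N+:7]=[N-:6]`, whose chain of C9, N7 and N6 carries a formal positive charge on N7 and a formal negative charge on the terminal atom N6, and the thiocarbonyl compound `C[CH:3]=[S:2]`, with its double bond S2-C3. The right side holds one neutral molecule, `COC(=O)[C@H:9]1[N:7]=[N:6][C@H:3](C)[S:2]1`, which contains a five-membered ring of C9, N7, N6, C3 and S2. Every atom of the two molecules on the left is found in this ring or in its two groups, and nothing leaves. Two bonds are new on the product side. C9-S2 forms between the diazo carbon and the sulfur atom, and N6-C3 forms between the terminal nitrogen and the thiocarbonyl carbon. No bond is gone altogether. C9-N7 drops to a single bond, and S2-C3 drops to a single bond. C9 and C3 are stereocentres in the product, each drawn with a defined configuration. The geometries, the harmonic frequencies and the energies all come from one level, B3LYP-D3(BJ)/def2-SVP in the gas phase; in this class two molecules become one; both reaction energies are taken between the separate, relaxed molecules of the two sides, the reactant side's energy being taken off the product side's. This step has an electronic reaction energy of -24.6 kcal/mol; with zero-point energy it stands at -20.5 kcal/mol: a correction of +4.1 kcal/mol. Every vibration keeps some energy even at absolute zero, its zero-point energy; one molecule made from two has more vibrations than the two had together. Class aside, over 22,029 computed steps in which two molecules become one, none larger than 28 non-hydrogen atoms, the corrections have their median at +4.5 kcal/mol; +3.4 kcal/mol to +5.6 kcal/mol holds four in five; for a step whose class is not counted, that gives: electronic reaction energy plus 4.5 kcal/mol, margin 1.1 kcal/mol. That margin comes from the classes counted, most of them cycloadditions, and holds less often outside them. Narrowed to this class (71 counted steps) the median correction is +4.0 kcal/mol and four in five fall between +3.4 kcal/mol and +4.7 kcal/mol; this step's own correction lies inside that range. On a further step of the class the estimate of the reaction energy with zero-point energy is its electronic reaction energy plus 4.0 kcal/mol, give or take 0.7 kcal/mol, that range's farthest reach from its median; both margins are on the correction between the two kinds of energy, neither on the level's own error. The coarser rule, worked on this step, gives -20.1 kcal/mol where the calculation has -20.5 kcal/mol: 0.4 kcal/mol apart, inside the coarser rule's margin of 1.1 kcal/mol. The class's rule yields -24.6 kcal/mol plus 4.0 kcal/mol, that is -20.6 kcal/mol, and leaves 0.1 kcal/mol to the computed -20.5 kcal/mol: inside the class's margin of 0.7 kcal/mol; the nearer estimate is the class's.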